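One bond has to be made and one broken: in `C[C:4](=[CH2:2])[CH2:5][O:3][S@@:7](=O)c1ccncc1>>C[C:4]([CH2:2][S:7](=O)(c1ccncc1)=[O:3])=[CH2:5]`, C2-S7 forms and C5-O3 breaks. As drawn, from left to right, this step is a [2,3] rearrangement of an allyl sulfinate to an allyl sulfone.

Read the drawing before trusting any energy. In the reactant, the sulfur S7 carries O3, and O3 is bonded to the methylene carbon C5. C5 is joined to C4, which carries a methyl group and the terminal methylene carbon C2. S7 also holds a further oxygen and a pyridine ring. In the product, C2 is bonded to S7. C4-C5 rises to a double bond. C2-C4 drops to a single bond. O3-S7 rises to a double bond.

At the saddle point the reacting atoms form a ring of five atoms. That saddle point and the minima on both sides were optimised at B3LYP-D3(BJ)/def2-SVP, and every other level here is a single point on those geometries.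

What must a sceptic know before accepting any barrier for this step? The level at which it was counted. How far does the number differ from level to level, with the geometries held as they are? And does the reaction energy keep its sign? Unless something else is named, barriers are counted from the reactant at its lowest located minimum and given in electronic energy, in the gas phase, at B3LYP-D3(BJ)/def2-SVP.

Two of the other levels differ from the geometry's own in the basis set alone. What does the switch to the first of them do to the barrier? With B3LYP-D3(BJ)/def2-SVP as the reference, B3LYP-D3(BJ)/6-31G(d)//B3LYP-D3(BJ)/def2-SVP gives a barrier, counted from the reactant at its lowest located minimum, that is 2.6 kcal/mol lower, in electronic energy in the gas phase. And the second? With B3LYP-D3(BJ)/def2-SVP as the reference, B3LYP-D3(BJ)/def2-TZVP//B3LYP-D3(BJ)/def2-SVP gives a barrier, counted from the reactant at its lowest located minimum, that is 7.0 kcal/mol lower, in electronic energy in the gas phase.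

The remaining two levels carry other names for both method and basis set. What does the first of these do? With B3LYP-D3(BJ)/def2-SVP as the reference, M06-2X/6-311+G(d,p)//B3LYP-D3(BJ)/def2-SVP gives a barrier, counted from the reactant at its lowest located minimum, that is 6.3 kcal/mol higher, in electronic energy in the gas phase. And the last? With B3LYP-D3(BJ)/def2-SVP as the reference, ωB97X-D/6-311+G(d,p)//B3LYP-D3(BJ)/def2-SVP gives a barrier, counted from the reactant at its lowest located minimum, that is 3.6 kcal/mol higher, in electronic energy in the gas phase.

Differences leave the heights themselves open. What are they, in the same order, with the geometry's own level at the head? On the geometries optimised at B3LYP-D3(BJ)/def2-SVP, the saddle point's and those of the minima on both sides, the barrier in electronic energy above the reactant at its lowest located minimum in the gas phase comes to 36.2 kcal/mol at B3LYP-D3(BJ)/def2-SVP, 33.6 kcal/mol at B3LYP-D3(BJ)/6-31G(d), 29.2 kcal/mol at B3LYP-D3(BJ)/def2-TZVP, 42.5 kcal/mol at M06-2X/6-311+G(d,p) and 39.8 kcal/mol at ωB97X-D/6-311+G(d,p).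

One question remains: what separates the two ends of the path? The same levels come in the same order. The geometry's own level gives a reaction energy of 2.3 kcal/mol at B3LYP-D3(BJ)/def2-SVP in the gas phase, in electronic energy, between the reactant and the product, each at its lowest located minimum. Then comes a reaction energy of -1.8 kcal/mol at B3LYP-D3(BJ)/6-31G(d)//B3LYP-D3(BJ)/def2-SVP in the gas phase, in electronic energy, between the reactant and the product, each at its lowest located minimum. Next stands a reaction energy of -11.5 kcal/mol at B3LYP-D3(BJ)/def2-TZVP//B3LYP-D3(BJ)/def2-SVP in the gas phase, in electronic energy, between the reactant and the product, each at its lowest located minimum. The fourth level in the order has a reaction energy of 0.7 kcal/mol at M06-2X/6-311+G(d,p)//B3LYP-D3(BJ)/def2-SVP in the gas phase, in electronic energy, between the reactant and the product, each at its lowest located minimum. The order closes with a reaction energy of -2.6 kcal/mol at ωB97X-D/6-311+G(d,p)//B3LYP-D3(BJ)/def2-SVP in the gas phase, in electronic energy, between the reactant and the product, each at its lowest located minimum. Outside that comparison, ωB97M-V/def2-TZVP, which benchmarks usually find more accurate, gives this step a barrier of 37.3 kcal/mol and a reaction energy of -11.2 kcal/mol on the same geometries.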